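`CC(=O)[C@H:1]([CH2:4]C(F)(F)F)[O:5][CH:6]=[O:8]>>CC(=O)/[CH:1]=[CH:4]/C(F)(F)F.[O:5]=[CH:6][OH:8]`

`CC(=O)[C@H:1]([CH2:4]c1ccccc1)[O:5][CH:6]=[O:8]>>CC(=O)/[CH:1]=[CH:4]/c1ccccc1.[O:5]=[CH:6][OH:8]`

Taken from left to right as drawn, each of the two reactions is an ester pyrolysis (syn elimination of an acid from a carboxylic or carbonic ester).

The trifluoromethyl member and the phenyl member share one reacting core. Each left-hand side is a single molecule: C1 bears an acetyl group and the ester oxygen O5, which is bonded to the formyl carbon C6, and C6 has a double bond to O8. C1 is bonded to C4, and C4 bears H4. Each right-hand side holds two molecules: an unsaturated ketone and formic acid. H4-O8 is the new bond, and it forms in the acid. H4-C4 breaks, and C1-O5 breaks. C4-C1 rises to a double bond. O5-C6 rises to a double bond, and C6-O8 drops to a single bond. On the right-hand side, O5 is the carbonyl oxygen of the acid, and O8, with the former H4, is its hydroxyl oxygen. The one group changed is the one on C4: a trifluoromethyl group in the trifluoromethyl member, a phenyl group in the phenyl member. On the left-hand side it sits directly on C4, an atom whose bonds change. On the right-hand side it sits on C4 at one end of the C4-C1 double bond of the ketone, and the acid carries none of it.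

A difference of 1.0 kcal/mol or less is too close to call; above that, the lower reaction energy is the more negative or less positive one; the level B3LYP-D3(BJ)/def2-SVP and the gas phase are common to the four reaction energies; one definition serves both members: right-hand side less left-hand side, taken between the separate, relaxed molecules of the two sides; structures are not part of the comparison: reactants and products are those of B3LYP-D3(BJ)/def2-SVP, and so are the harmonic frequencies; in the free energies the temperature is 298.15 K and each molecule is an ideal gas at 1 atm; where one molecule becomes two, vibration is traded for the free motion of a further molecule, and the entropy so gained puts the reaction energy in free energy below the electronic one.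

The trifluoromethyl member has a reaction energy of 21.3 kcal/mol in electronic energy, the phenyl member one of 13.8 kcal/mol: a difference of 7.5 kcal/mol, and the phenyl member lies lower.

In free energy the reaction energy of the trifluoromethyl member is 6.4 kcal/mol and that of the phenyl member -0.5 kcal/mol; the two differ by 6.9 kcal/mol, with the phenyl member the lower.

The difference, the phenyl member's reaction energy less the trifluoromethyl member's, is itself a reaction energy: that of a formal exchange, the phenyl member's reaction run forwards and the trifluoromethyl member's run backwards.

The step from electronic energy to free energy changes the reaction energy of the trifluoromethyl member by -14.9 kcal/mol and that of the phenyl member by -14.3 kcal/mol; the difference between the two changes by 0.6 kcal/mol, from -7.5 kcal/mol to -6.9 kcal/mol.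

Within the class (204 counted pairs from 220 reactions), the median shift of a reaction energy is 14.7 kcal/mol in size, the median change of a difference 0.6 kcal/mol; eight in ten differences change by 1.1 kcal/mol or less; for the 128 pairs that can be ranked in electronic energy, the ranking in free energy is the same in 111, reversed in none and too close to call in 17; the pairs counted for the class include this pair.

Looking ahead to the next pair of this class, take the difference as it stands in electronic energy and use that value in free energy: eight pairs out of ten stay within 1.1 kcal/mol; in 111 of the 128 ranked pairs the lower member stays the same; for a single reaction energy the median shift is 14.7 kcal/mol: at least twice a difference's 0.6 kcal/mol; whether the harmonic treatment is right in itself, these counts do not say.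

For this pair the rule is off by 0.6 kcal/mol, a miss within the 1.1 kcal/mol that covers eight pairs in ten; the phenyl member stays the lower member, in electronic energy and in free energy.

How often such an estimate holds was counted on some computed cases of the class; for further cases it may hold less often.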